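`C[NH:1][C:3](C)(C)[CH3:2].CC[CH:9]=[O:7]`

Notes on one step, amine plus aldehyde. On the amine, N1 carries a methyl group, a hydrogen and C3. C3 is a fully substituted carbon: besides N1 it bears two methyl groups and C2, a third methyl carbon, and H2 is one of the hydrogens on C2. On the aldehyde, C9 bears an ethyl group and a hydrogen and is double-bonded to O7. The reaction as drawn: `C[NH:1][C:3](C)(C)[CH3:2].CC[CH:9]=[O:7]>>C[C:3](C)=[CH2:2].CC[CH:9]([OH:7])[NH:1]C`.

Reading the two sides against each other, N1-C9 forms and H2-O7 forms, while C2-H2 breaks and C3-N1 breaks. C9-O7 drops to a single bond and C3-C2 rises to a double bond. So two bonds form, two break and two change order, all in one step. The methyl group on N1, the hydrogen on N1 and the ethyl group on C9 stay where they are drawn. To keep the labels straight: C2 is the carbon that gives up H2, and C9 is the carbon that takes on N1. What leaves is the four-carbon alkene built on C3 and C2. What remains has nitrogen and oxygen together on C9, with the former H2 on O7. The reacting atoms form a ring of six atoms at the transition state: C2, H2, O7, C9, N1 and C3, in that sequence around the ring. One convention for later: the bond orders are of Wiberg's kind, in the IAO basis and the charges are IAO charges.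

What would one expect from the drawing alone? The forecaster judged that neither the carbon-nitrogen bond on C3 nor the methyl carbon-hydrogen bond would break readily. It reasoned that O7 would be only a weak base toward H2, and that the hydrogen shift would not be strongly driven. The forecaster concluded that the barrier would be set by the cost of stretching both bonds in one cyclic array. It expected the hydrogen motion to lead, with C2-H2 stretching first and H2-O7 forming slightly after. The transition state should be late, with the hydrogen largely transferred and the carbon-nitrogen bond substantially broken. The forecaster reasoned that the hydrogen transfer and the heavy-atom changes would be separated in time, and that the path would run in two recognisable stages.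

Now the path, from the reactant end onward. For the energies, energies are given in electronic energy at B3LYP-D3(BJ)/def2-SVP in the gas phase, unless something else is named, and a barrier is counted from the complex of the two partners. Four bonds are what I should read at each stop: N1-C9 and H2-O7 as the new bonds, C2-H2 and C3-N1 as the two that break. At the stop to look at here, the pair to start with is N1 and C9, then H2 with its neighbours C2 and O7, then C3 with N1. 25% into the stretch of the path in which the bonds change, the electronic energy at B3LYP-D3(BJ)/def2-SVP in the gas phase stands at 17.3 kcal/mol above the complex of the two partners; N1-C9 is 2.07 Å long (bond order 0.28), H2-O7 is 1.90 Å long (0.04), C2-H2 is 1.09 Å long (0.91), C3-N1 is 1.51 Å long (0.95).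

Do these changes run one after another, or all at once? Take N1-C9 against the other three. Along the path N1-C9 changes before H2-O7. Along the path N1-C9 changes before C2-H2. Along the path N1-C9 changes before C3-N1. With N1-C9 changing first, the blind forecast that the hydrogen motion would lead does not hold. Then the two bonds at H2. C2-H2 is half changed at 72% of the stretch of the path in which the bonds change, and H2-O7 is half changed at 73% of that stretch. The blind forecast that C2-H2 would change before H2-O7 along the path does not hold: along the path C2-H2 and H2-O7 change together. As for the shape of the whole path, the forecast that the path would run in two stages does not hold: along the path the bonds change in one stage.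

Where along the stretch does the saddle point sit? The transition state comes at 72% of the stretch of the path in which the bonds change. The blind forecast that the transition state would be late does not hold: judged by how far the bond changes have come, the transition state is central. And how do the bonds stand against each other there? At the transition state, H2-O7, C2-H2 and C3-N1 are about equally far along, and N1-C9 is further along than H2-O7 at the transition state.

Now the height of that saddle point. The calculation gives the step a 49.3 kcal/mol barrier in electronic energy above the complex of the two partners at B3LYP-D3(BJ)/def2-SVP in the gas phase. Right beside it stands a 53.1 kcal/mol barrier in electronic energy above the complex of the two partners at ωB97M-V/def2-TZVP//B3LYP-D3(BJ)/def2-SVP in the gas phase. The blind forecast of 45.0 kcal/mol for the barrier in electronic energy above the complex of the two partners at B3LYP-D3(BJ)/def2-SVP in the gas phase lies 4.3 kcal/mol under the calculated value.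

Past the saddle point, the thing to read is where H2 stands between C2 and O7, and what is left between C3 and N1. 75% into the stretch of the path in which the bonds change, the electronic energy at B3LYP-D3(BJ)/def2-SVP in the gas phase stands at 47.1 kcal/mol above the complex of the two partners; N1-C9 is 1.55 Å long (bond order 0.87), H2-O7 is 1.14 Å long (0.53), C2-H2 is 1.47 Å long (0.34), C3-N1 is 2.00 Å long (0.41). At 75% of that stretch the path is not yet at its end: the energy there lies 41.9 kcal/mol above the minimum at the product end of the path. Last comes a reaction energy in electronic energy between the minima at the two ends of the path at B3LYP-D3(BJ)/def2-SVP in the gas phase that comes to 5.2 kcal/mol.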